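Start with the groups you can read off the drawing, `C[C:3](C)=[N:7][C@@H:9](O)[NH:5]C>>C[C:3](C)(/[N:7]=[CH:9]/O)[NH:5]C`: a hydroxyl group and a methylamino group share one carbon, and that carbon is joined through a nitrogen to a carbon bearing two methyl groups. What changes in this step is this: a carbon-nitrogen bond forms, a carbon-nitrogen bond breaks, a carbon-nitrogen single bond becomes a double bond and a carbon-nitrogen double bond becomes a single bond; the class of this step holds steps that start from one molecule, taken from a public data set and computed anew, that share one pattern of such changes with it. For the class it counts which bonds change and which of them share an atom, nothing else in the molecule; no member has more than 10 non-hydrogen atoms.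

Which atom is which? C9 is the shared carbon, which also bears a hydrogen; with four different neighbours, it is drawn as a stereocentre. N5 is the methylamino nitrogen, with a hydrogen of its own. N7 is the bridging nitrogen, and C3 is the carbon with the two methyl groups, bound to N7 by a double bond. What has to happen in this step? C9-N5 breaks and N5-C3 forms, so the methylamino group passes from C9 to C3. C3-N7 drops to a single bond, and C9-N7 rises to a double bond. Where is the ring in all this? You find it at the saddle point, where the reacting atoms C3, N5, C9 and N7 form a ring of four atoms. And what is new in the product? C3 now carries four single bonds, one of them to N5, while C9, with its hydrogen and hydroxyl group, is doubly bound to N7, and the stereocentre is gone.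

Geometries from B3LYP-D3(BJ)/def2-SVP; on them electronic energies in the gas phase, barriers from the minimum at the reactant end of the path. 51.6 kcal/mol at B3LYP/def2-SVP, 50.0 kcal/mol at B3LYP-D3(BJ)/def2-SVP: this step's barrier moves by -1.6 kcal/mol between the two. Eight of ten of the 116 steps of its class computed alike show a move between -2.3 kcal/mol and 0.0 kcal/mol, with a median of -0.7 kcal/mol: this step lies inside that span. The class's median move, -0.7 kcal/mol, is smaller than the allowance, so it is the allowance that counts; what carries over to a next step computed alike is the barrier at B3LYP/def2-SVP plus the class's median, with an allowance of 1.6 kcal/mol, as an estimate of the barrier at B3LYP-D3(BJ)/def2-SVP: in the class itself that held for eight of ten or more of the steps. 1.6 kcal/mol is this step's miss with nothing added, 0.9 kcal/mol its miss with the median added (51.6 kcal/mol gives 50.9 kcal/mol, against 50.0 kcal/mol at B3LYP-D3(BJ)/def2-SVP); the second is within the allowance. This step is one of the 116 steps counted.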